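In `O=C(C(F)(F)F)[C:5](C(=O)C(F)(F)F)=[S+:8][O-:9].c1coc([C:7]#[CH:4])n1>>O=C(C(F)(F)F)[C:5]1(C(=O)C(F)(F)F)[S:8][O:9][CH:4]=[C:7]1c1ncco1`, two new bonds have to be made, C5-C7 and O9-C4, and neither of them exists in the reactants. No bond is drawn as breaking outright: C5-S8 drops to a single bond, and C7-C4 goes from a triple to a double bond. As drawn, from left to right, this step is a 1,3-dipolar cycloaddition of a sulfine (a thiocarbonyl oxide) to an alkyne. C5 carries two carbonyl groups, each capped by a trifluoromethyl group, and S8 is bonded to both C5 and O9. C7 bears the oxazole ring, and C4 is the terminal alkyne carbon with its hydrogen. With both new bonds in place, C5, S8, O9, C4 and C7 make up a ring of five atoms in the product.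

How high is the saddle point on the way there? From which starting point is that height counted, and what becomes of the number when the level of theory changes or a continuum medium enters? As a convention for what comes next, unless the sentence names something else, read every energy as electronic energy at ωB97M-V/def2-TZVP on geometries from B3LYP-D3(BJ)/def2-SVP in the gas phase and every barrier as measured from the separated molecules. On this convention the saddle point carries an 18.4 kcal/mol barrier at ωB97M-V/def2-TZVP//B3LYP-D3(BJ)/def2-SVP in the gas phase, in electronic energy, above the separated molecules.

The separated molecules are one possible zero. The two partners also form a complex at the reactant end of the path, and that minimum is a starting point of its own. The same saddle point then carries a 28.4 kcal/mol barrier at ωB97M-V/def2-TZVP//B3LYP-D3(BJ)/def2-SVP in the gas phase, in electronic energy, above the complex of the two partners. How far apart do the two zeros lie at the level of the geometries? Counted from the complex of the two partners the barrier in electronic energy at B3LYP-D3(BJ)/def2-SVP in the gas phase is 13.7 kcal/mol higher than counted from the separated molecules. The depth of the complex is no sharp number here: in a double-zeta basis close partners borrow each other's basis functions, and that lowers both the complex and the transition state by a few kcal/mol against the separated molecules.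

The geometries can stay fixed while the energy is evaluated anew. What does each level then give? The barrier in electronic energy above the separated molecules in the gas phase, always with the saddle point and the minima on both sides as optimised at B3LYP-D3(BJ)/def2-SVP, comes to 5.8 kcal/mol at B3LYP-D3(BJ)/def2-SVP, 16.6 kcal/mol at B3LYP-D3(BJ)/def2-TZVP, 16.2 kcal/mol at ωB97X-D/6-311+G(d,p), 23.4 kcal/mol at ωB97X-D/def2-TZVP and 18.4 kcal/mol at ωB97M-V/def2-TZVP. Each shift below has the level of the geometries as its reference. Going from B3LYP-D3(BJ)/def2-SVP to B3LYP-D3(BJ)/def2-TZVP//B3LYP-D3(BJ)/def2-SVP, in electronic energy in the gas phase, raises the barrier, counted from the separated molecules, by 10.8 kcal/mol. Next, going from B3LYP-D3(BJ)/def2-SVP to ωB97X-D/6-311+G(d,p)//B3LYP-D3(BJ)/def2-SVP, in electronic energy in the gas phase, raises the barrier, counted from the separated molecules, by 10.4 kcal/mol. Likewise, going from B3LYP-D3(BJ)/def2-SVP to ωB97X-D/def2-TZVP//B3LYP-D3(BJ)/def2-SVP, in electronic energy in the gas phase, raises the barrier, counted from the separated molecules, by 17.6 kcal/mol.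

What remains is the medium, taken at the level of the geometries. At B3LYP-D3(BJ)/def2-SVP, in electronic energy, a conductor-like polarizable continuum model of acetonitrile in place of the gas phase raises the barrier, counted from the separated molecules, by 3.2 kcal/mol, and at B3LYP-D3(BJ)/def2-SVP, in electronic energy, the SMD (solvation model based on density) continuum model of acetonitrile in place of the gas phase raises the barrier, counted from the separated molecules, by 2.2 kcal/mol. For the other solvent, at B3LYP-D3(BJ)/def2-SVP, in electronic energy, a conductor-like polarizable continuum model of toluene in place of the gas phase raises the barrier, counted from the separated molecules, by 1.8 kcal/mol.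

Where does the step lead? It ends in `O=C(C(F)(F)F)C1(C(=O)C(F)(F)F)SOC=C1c1ncco1`, with the ring closed. The step has a reaction energy of -51.4 kcal/mol at ωB97M-V/def2-TZVP//B3LYP-D3(BJ)/def2-SVP in the gas phase, in electronic energy, between the minima at the two ends of the path. The same step has a reaction energy of -58.7 kcal/mol at B3LYP-D3(BJ)/def2-SVP in the gas phase, in electronic energy, between the minima at the two ends of the path.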